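Drawn side by side, the two reactions share one azomethine ylide, `[CH2-:6]/[N+:8](C)=[CH:1]\C#N`, with a cyano group on C1 and a methyl group on N8. The alkene partner is `[CH2:2]=[CH:4]C1CC1` in one case and `[CH2:2]=[CH:4]CC#N` in the other. Both partners end in an unsubstituted methylene carbon, C2, and the other alkene carbon, C4, carries the group that varies: cyclopropyl or cyanomethyl. The bonds C1-C2 and C6-C4 form, and the one change sits directly on C4, an atom that gains a bond.

The forecaster reasoned that the addition should be controlled mainly by donation from the ylide into the alkene. A group that pulls density out of the alkene should then speed the addition, and one that feeds density in should do the opposite. The forecaster judged the cyanomethyl group to be inductively withdrawing through its methylene spacer. The cyclopropyl group was thought to feed the double bond and to stabilize the alkene by partial conjugation. Branching directly at C4 was also expected to count against the cyclopropyl member. The forecaster concluded that the cyanomethyl member should have the lower barrier by a moderate gap.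

What follows is electronic energy at ωB97M-V/def2-TZVP on geometries from B3LYP-D3(BJ)/def2-SVP in the gas phase wherever nothing else is named, with each barrier counted from the separated molecules. The blind forecast that the cyanomethyl member would have the lower barrier holds: the barrier in electronic energy above the separated molecules at ωB97M-V/def2-TZVP//B3LYP-D3(BJ)/def2-SVP in the gas phase for the cyclopropyl member, 2.1 kcal/mol, is higher than that for the cyanomethyl member, 1.0 kcal/mol. On the size of the difference, the blind forecast of 1.5 kcal/mol for the gap by which the cyanomethyl member would lie below the other, both barriers taken in electronic energy above the separated molecules at ωB97M-V/def2-TZVP//B3LYP-D3(BJ)/def2-SVP in the gas phase, came out 0.4 kcal/mol too large, which counts as a hit. Going from one member to the other, the barrier in electronic energy above the separated molecules at ωB97M-V/def2-TZVP//B3LYP-D3(BJ)/def2-SVP in the gas phase of the cyanomethyl member lies 1.1 kcal/mol below that of the cyclopropyl member.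

The varied group stands on C4, and the bond to look at next is C6-C4. The optimised structures have C6-C4 at 2.30 Å at the transition state of the cyclopropyl member and C6-C4 at 2.33 Å at the transition state of the cyanomethyl member. The other new bond, C1-C2, joins the cyano-bearing carbon to the methylene end of the alkene. The bond orders are of Wiberg's kind, in the IAO basis, at B3LYP-D3(BJ)/def2-SVP. The two members are about the same in the C1-C2 distance, the mean share of their change in bond order that the two forming bonds have made and the synchronicity, all at the transition state. Within the cyclopropyl member, C1-C2 at the transition state of the cyclopropyl member, 2.47 Å, is longer than C6-C4, 2.30 Å. Within the cyanomethyl member, C6-C4 at the transition state of the cyanomethyl member, 2.33 Å, is shorter than C1-C2, 2.44 Å, and C6-C4 and C1-C2 are about equally far along at the transition state of the cyanomethyl member. As for the position along the path, the transition state is early in both members.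

The step ends in the closed ring, `CN1C[C@@H](C2CC2)C[C@H]1C#N` in one case and `CN1C[C@@H](CC#N)C[C@H]1C#N` in the other. For these end points, the reaction energy in electronic energy between the separate, relaxed molecules of the two sides at ωB97M-V/def2-TZVP//B3LYP-D3(BJ)/def2-SVP in the gas phase for the cyclopropyl member, -65.2 kcal/mol, and that for the cyanomethyl member, -65.0 kcal/mol, are about the same. Finally, the barrier in electronic energy above the separated molecules at B3LYP-D3(BJ)/def2-SVP in the gas phase for the cyclopropyl member, -1.2 kcal/mol, and that for the cyanomethyl member, -1.9 kcal/mol, are about the same.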